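`NC(=O)[C:4]([O:3][C:9](=O)O)=[CH2:8]`

Four atoms make up the ring in which everything happens here: O3, C4, C8 and C9. In the starting material `NC(=O)[C:4]([O:3][C:9](=O)O)=[CH2:8]` three of the ring's edges are already bonds. C4 carries the primary amide group and a double bond to the methylene carbon C8, and it holds O3, which in turn carries the carboxyl carbon C9 of a carbonic acid half-ester. The fourth edge, between C8 and C9, is open. In the product `NC(=O)[C:4](=[O:3])[CH2:8][C:9](=O)O` the carboxyl carbon sits on C8, and O3 is a ketone oxygen on C4.

Reading the two drawings against each other gives the list of changes. C8-C9 forms. C9-O3 breaks. C4-O3 rises to a double bond, and C8-C4 drops to a single bond. The carboxyl group moves from the oxygen to the carbon end of the enol unit, and the whole reaction is `NC(=O)[C:4]([O:3][C:9](=O)O)=[CH2:8]>>NC(=O)[C:4](=[O:3])[CH2:8][C:9](=O)O`.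

What does a chemist want to know about such a shift? How high is the top of the path? Where along the bond changes does the top lie? Does the path run through a resting place, or is it a single pass? And how do the distances C8-C9 and C9-O3 stand at the two ends of the stretch in which the bonds change?

Two conventions come before any numbers. For the bonds, by bond order is meant the Wiberg bond order in the IAO basis, by charge the IAO charge. For the heights, energies are given in electronic energy at B3LYP-D3(BJ)/def2-SVP in the gas phase, unless something else is named, and a barrier is counted from the minimum at the reactant end of the path.

Start at the reactant end and look at the carboxyl carbon, its tie to O3 and its distance from the methylene carbon. In the calculation, 2% into the stretch of the path in which the bonds change, the electronic energy at B3LYP-D3(BJ)/def2-SVP in the gas phase stands at 15.7 kcal/mol above the minimum at the reactant end of the path; C8-C9 is 2.43 Å long (bond order 0.02), C9-O3 is 1.41 Å long (0.92).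

Next comes the top of the path. As to its place, the transition state lies at 46% of the stretch of the path in which the bonds change. The structure at the top, with C9 held between its old partner and its new one, can be read directly: 46% into the stretch of the path in which the bonds change, the electronic energy at B3LYP-D3(BJ)/def2-SVP in the gas phase stands at 55.7 kcal/mol above the minimum at the reactant end of the path; C8-C9 is 2.05 Å long (bond order 0.40), C9-O3 is 1.73 Å long (0.50). On the question of position, judged by how far the bond changes have come, the transition state is central.

The two sigma bonds each have a midpoint of their own. For the new carbon-carbon bond, C8-C9 reaches half of its change at 51% of the stretch of the path in which the bonds change. For the carbon-oxygen bond that is given up, C9-O3 reaches half of its change at 45% of that stretch.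

As to a resting place on the way, the path runs in one stage.

The height of the pass is the number that matters to anyone thinking of using this shift. The path itself shows a 55.7 kcal/mol barrier in electronic energy above the minimum at the reactant end of the path at B3LYP-D3(BJ)/def2-SVP in the gas phase. A single-point energy on the same geometries yields a 56.1 kcal/mol barrier in electronic energy above the minimum at the reactant end of the path at ωB97M-V/def2-TZVP//B3LYP-D3(BJ)/def2-SVP in the gas phase.

What remains is the product end. The thing to look at there is again C9, now with the methylene carbon as its partner and O3 as the atom it has left. Computed for this end, 97% into the stretch of the path in which the bonds change, the electronic energy at B3LYP-D3(BJ)/def2-SVP in the gas phase stands at 11.1 kcal/mol above the minimum at the reactant end of the path; C8-C9 is 1.62 Å long (bond order 0.90), C9-O3 is 2.14 Å long (0.06).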